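Student: How far does the barrier of this step differ from one level of theory to the next?

Tutor: Let us begin with the drawing: `C[C:3](=[CH2:7])[C:1](F)=[CH2:8].Fc1cccc(C[CH:6]=[O:9])c1>>C[C:3]1=[C:1](F)[CH2:8][C@@H:6](Cc2cccc(F)c2)[O:9][CH2:7]1`. In the first molecule, the chain C8, C1, C3, C7 carries a fluorine on C1 and a methyl group on C3, and C7 and C8 are methylene ends. The second molecule is an aldehyde: C6 bears O9 and a methylene group that leads to a fluorinated benzene ring.

As drawn, from left to right, this step is a hetero-Diels-Alder reaction of a diene with a heterodienophile.

Two bonds form, C8-C6 and C7-O9. C1-C3 rises to a double bond, while C8-C1, C3-C7 and C6-O9 each drop to a single bond. The product is a six-membered ring that contains O9. At the saddle point the reacting atoms form a ring of six atoms, and the transition state is exo.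

The saddle point and the minima on both sides were optimised at B3LYP-D3(BJ)/def2-SVP, and every other level here is a single point on those geometries. Two questions are open. How high is the barrier at each level? And how far does each value lie from the one at the geometry's own level?

Here the level is B3LYP-D3(BJ)/def2-SVP in the gas phase, energies are told in electronic energy and a barrier is measured from the separated molecules, save where something else is named. For the geometry's own level, the calculation has a 17.2 kcal/mol barrier above the separated molecules, in electronic energy at B3LYP-D3(BJ)/def2-SVP in the gas phase. A single point with another basis set yields a 16.4 kcal/mol barrier above the separated molecules, in electronic energy at B3LYP-D3(BJ)/6-31G(d)//B3LYP-D3(BJ)/def2-SVP in the gas phase. A further basis set brings a 21.9 kcal/mol barrier above the separated molecules, in electronic energy at B3LYP-D3(BJ)/def2-TZVP//B3LYP-D3(BJ)/def2-SVP in the gas phase. Turning to a second functional, we meet a 20.2 kcal/mol barrier above the separated molecules, in electronic energy at ωB97X-D/def2-SVP//B3LYP-D3(BJ)/def2-SVP in the gas phase. Changing the basis set there leads to a 24.5 kcal/mol barrier above the separated molecules, in electronic energy at ωB97X-D/def2-TZVP//B3LYP-D3(BJ)/def2-SVP in the gas phase. A third functional gives a 23.7 kcal/mol barrier above the separated molecules, in electronic energy at ωB97M-V/def2-TZVP//B3LYP-D3(BJ)/def2-SVP in the gas phase.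

Now the reaction energies, in the same order of levels. The step starts from a reaction energy that comes to -29.8 kcal/mol between the separate, relaxed molecules of the two sides, in electronic energy at B3LYP-D3(BJ)/def2-SVP in the gas phase. Next stands a reaction energy that comes to -29.3 kcal/mol between the separate, relaxed molecules of the two sides, in electronic energy at B3LYP-D3(BJ)/6-31G(d)//B3LYP-D3(BJ)/def2-SVP in the gas phase. The third entry is a reaction energy that comes to -22.0 kcal/mol between the separate, relaxed molecules of the two sides, in electronic energy at B3LYP-D3(BJ)/def2-TZVP//B3LYP-D3(BJ)/def2-SVP in the gas phase. With the second functional we have a reaction energy that comes to -35.4 kcal/mol between the separate, relaxed molecules of the two sides, in electronic energy at ωB97X-D/def2-SVP//B3LYP-D3(BJ)/def2-SVP in the gas phase. Its other basis set brings a reaction energy that comes to -28.1 kcal/mol between the separate, relaxed molecules of the two sides, in electronic energy at ωB97X-D/def2-TZVP//B3LYP-D3(BJ)/def2-SVP in the gas phase. The third functional yields a reaction energy that comes to -29.1 kcal/mol between the separate, relaxed molecules of the two sides, in electronic energy at ωB97M-V/def2-TZVP//B3LYP-D3(BJ)/def2-SVP in the gas phase.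

That leaves your question itself: the shift of each barrier against the geometry's own level, again in the same order. Let us take the basis sets of the first functional. Here, going from B3LYP-D3(BJ)/def2-SVP to B3LYP-D3(BJ)/6-31G(d)//B3LYP-D3(BJ)/def2-SVP, in electronic energy in the gas phase, moves the barrier, counted from the separated molecules, by 0.8 kcal/mol: the two values count as about the same. Then, going from B3LYP-D3(BJ)/def2-SVP to B3LYP-D3(BJ)/def2-TZVP//B3LYP-D3(BJ)/def2-SVP, in electronic energy in the gas phase, raises the barrier, counted from the separated molecules, by 4.7 kcal/mol. For the second functional, going from B3LYP-D3(BJ)/def2-SVP to ωB97X-D/def2-SVP//B3LYP-D3(BJ)/def2-SVP, in electronic energy in the gas phase, raises the barrier, counted from the separated molecules, by 3.0 kcal/mol. With its other basis set, going from B3LYP-D3(BJ)/def2-SVP to ωB97X-D/def2-TZVP//B3LYP-D3(BJ)/def2-SVP, in electronic energy in the gas phase, raises the barrier, counted from the separated molecules, by 7.3 kcal/mol. For the third functional, going from B3LYP-D3(BJ)/def2-SVP to ωB97M-V/def2-TZVP//B3LYP-D3(BJ)/def2-SVP, in electronic energy in the gas phase, raises the barrier, counted from the separated molecules, by 6.5 kcal/mol.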